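`CC1(N)NC(=O)[N:4](C)[CH:3]=[CH:8]1`

The bonds to make and break here lie among N4, C3 and C8 of `CC1(N)NC(=O)[N:4](C)[CH:3]=[CH:8]1>>C[C@]1(N)NC(=O)[N@+:4]2(C)[CH-:3][C@H:8]12`. A carbon-nitrogen bond forms and a carbon-carbon double bond becomes a single bond: this pattern the step shares with the other members of its class, steps that start from one molecule, all from a public data set, all recomputed alike. Of a structure only the changing bonds, and which of them have an atom in common, decide on membership; 10 non-hydrogen atoms is the largest member's size.

The starting molecule is a six-membered cyclic urea with no formal charges. Going round its ring from N4, one meets the carbonyl carbon, a ring nitrogen bearing one hydrogen, a saturated carbon, then C8 and C3, and C3 is bonded to N4. Besides its two ring bonds, N4 carries a methyl group and has no hydrogen. The saturated carbon carries a methyl group and an amino group and is bonded to C8. C3 and C8 each carry one hydrogen and are the two ends of the ring's carbon-carbon double bond. N4-C8 forms, joining two atoms that each already have a bond to C3. C3-C8 drops to a single bond. No bond breaks as drawn. At the saddle point N4, C3 and C8 form a ring of three atoms. The product is a fused bicycle: a new three-membered ring of N4, C3 and C8 shares the N4-C8 bond with a new five-membered ring that holds the urea unit and the saturated carbon. N4 now bears a formal positive charge and is bonded to the methyl group, the carbonyl carbon, C3 and C8. C3 has a formal negative charge and bears one hydrogen. C8 now has four bonds, to N4, C3, the saturated carbon and its hydrogen.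

Geometries from B3LYP-D3(BJ)/def2-SVP; on them electronic energies in the gas phase, barriers from the minimum at the reactant end of the path. 92.7 kcal/mol at B3LYP/def2-SVP, 92.1 kcal/mol at B3LYP-D3(BJ)/def2-SVP: this step's barrier moves by -0.6 kcal/mol between the two. Over 96 steps of the class, computed alike, that change has a median of -0.4 kcal/mol; its middle eight tenths run from -1.3 kcal/mol to +0.4 kcal/mol: this step lies inside that span. A small median move, -0.4 kcal/mol: the allowance is what to mind; for a next step computed alike expect the barrier at B3LYP-D3(BJ)/def2-SVP within 0.9 kcal/mol of its barrier at B3LYP/def2-SVP plus the class's median: it held in eight of ten or more of these steps. With nothing added this step's barriers at B3LYP/def2-SVP and at B3LYP-D3(BJ)/def2-SVP lie 0.6 kcal/mol apart; once the median is added the distance is 0.2 kcal/mol (the sum: 92.3 kcal/mol): within the allowance. This step is itself among the 96 steps counted.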